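`C/[CH:3]=[CH:8]/[CH:2]=[CH:9]/C#N.N#C/[CH:1]=[CH:6]/Cl`

Student: When someone quotes the barrier of this cycloaddition, which number do they mean?

Tutor: Start with the ring of six reacting atoms at the transition state: C3, C8, C2 and C9 from the diene `C/C=C/C=C/C#N`, and C1 and C6 from its partner `N#C/C=C/Cl`. With labels the step is `C/[CH:3]=[CH:8]/[CH:2]=[CH:9]/C#N.N#C/[CH:1]=[CH:6]/Cl>>C[C@H:3]1[CH:8]=[CH:2][C@@H:9](C#N)[C@@H:1](C#N)[C@@H:6]1Cl`. Two bonds form, C3-C6 and C9-C1, and they close the cyclohexene ring of `C[C@H:3]1[CH:8]=[CH:2][C@@H:9](C#N)[C@@H:1](C#N)[C@@H:6]1Cl`. C8-C2 rises to a double bond. C3-C8, C2-C9 and C6-C1 each drop to a single bond. The saddle point is the endo one. C3 carries the methyl group, C9 and C1 each carry a cyano group, and C6 carries the chlorine.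

All of that describes one saddle point. How high does it lie, and how does the answer depend on the kind of energy you ask for? We need a convention before any value: unless something else is named, an energy here is an electronic energy at ωB97M-V/def2-TZVP on geometries from B3LYP-D3(BJ)/def2-SVP in the gas phase, and a barrier is counted from the separated molecules.

On those terms the computed structure has a barrier in electronic energy above the separated molecules at ωB97M-V/def2-TZVP//B3LYP-D3(BJ)/def2-SVP in the gas phase that comes to 21.9 kcal/mol. That is the bare starting value of our walk. What does the vibrational ground state do to it? Here going from electronic energy to electronic energy with zero-point energy at B3LYP-D3(BJ)/def2-SVP in the gas phase raises the barrier, counted from the separated molecules, by 1.8 kcal/mol. Next in line is the thermal correction, where going from electronic energy to enthalpy at B3LYP-D3(BJ)/def2-SVP in the gas phase moves the barrier, counted from the separated molecules, by 0.8 kcal/mol, which counts as about the same. The step to free energy comes next, and going from electronic energy to free energy (harmonic, 1 atm) at B3LYP-D3(BJ)/def2-SVP in the gas phase raises the barrier, counted from the separated molecules, by 15.3 kcal/mol. The same saddle point then shows a barrier in free energy (harmonic, 1 atm) above the separated molecules at ωB97M-V/def2-TZVP//B3LYP-D3(BJ)/def2-SVP in the gas phase that comes to 37.3 kcal/mol.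

What about the softest vibrations? In the treatment after Grimme, the entropy of each vibration is blended between that of a harmonic oscillator and that of a free rotor, leaning toward the rotor as the vibration gets softer, while zero-point energy and enthalpy stay harmonic. Treated this way, the calculation finds a barrier in free energy (low modes after Grimme, 1 atm) above the separated molecules at ωB97M-V/def2-TZVP//B3LYP-D3(BJ)/def2-SVP in the gas phase that comes to 37.7 kcal/mol.

One choice remains, the standard state. With the harmonic treatment, the same step has a barrier in free energy (harmonic, 1 M) above the separated molecules at ωB97M-V/def2-TZVP//B3LYP-D3(BJ)/def2-SVP in the gas phase that comes to 35.4 kcal/mol.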